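Two bonds have to be made and two broken in `FC(F)(F)O[c:7]1nc[cH:1][n:4][n:8]1.Brc1ccc(C[C:6]#[CH:9])cc1>>FC(F)(F)O[c:7]1nc[cH:1][cH:9][c:6]1Cc1ccc(Br)cc1.[N:4]#[N:8]`: C7-C6 and C1-C9 form, C7-N8 and N4-C1 break. The step drawn here, read from left to right, is a Diels-Alder reaction of a triazine or pyridazine with an alkyne in which dinitrogen leaves in the same kinetic step. From the saddle point the path followed at this level leads down to the aromatic ring and dinitrogen and passes the bicyclic adduct's geometry without stopping at a minimum.

The triazine is a six-membered ring of three nitrogens and three carbons. N4 and N8 are neighbours in it. C7 lies between N8 and the third ring nitrogen and carries a trifluoromethoxy group, bonded through its oxygen. C1 lies between N4 and the unlabelled ring carbon and bears a hydrogen. The alkyne is terminal: C9 bears a hydrogen, and C6 bears a methylene group that links it to a benzene ring with bromine para to that methylene. C7-C6 joins the two carbons that carry substituents, and C1-C9 joins the two that carry hydrogen. C7-N8 and N4-C1 are the ring bonds that hold N4 and N8 in the triazine; once both are broken, the pair leaves as dinitrogen, with N8-N4 as its triple bond. C6-C9, the triple bond of the alkyne, ends as a ring bond. The new ring is a pyridine, six-membered with one nitrogen: the trifluoromethoxy group on C7 stands next to C6, which now bears the bromobenzyl group, and C9 and C1 are neighbouring ring carbons with one hydrogen each.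

Both barriers are electronic energies in the gas phase, counted from the separated molecules, on geometries from B3LYP-D3(BJ)/def2-SVP. Between B3LYP-D3(BJ)/def2-SVP and ωB97M-V/def2-TZVP this step's barrier moves by +4.9 kcal/mol: from 17.7 kcal/mol to 22.6 kcal/mol. The moves of 296 steps computed alike in its class have the median +4.1 kcal/mol; between +3.0 kcal/mol and +6.4 kcal/mol fall eight of ten moves: this step lies inside that span. For a next step computed alike expect the barrier at ωB97M-V/def2-TZVP within 2.3 kcal/mol of its barrier at B3LYP-D3(BJ)/def2-SVP plus the class's median: in the class itself that held for eight of ten or more of the steps. Left as it stands, this step's 17.7 kcal/mol at B3LYP-D3(BJ)/def2-SVP lies 4.9 kcal/mol from its barrier at ωB97M-V/def2-TZVP; counting the median in, the sum is 21.8 kcal/mol, the distance 0.8 kcal/mol: within the allowance. The 296 steps counted do not include this step.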